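`c1ccc([N+:2](=[CH2:1])[O-:3])cc1.CO[CH:8]=[CH2:4]>>CO[C@@H:8]1[CH2:1][N:2](c2ccccc2)[O:3][CH2:4]1`

`COC(=O)C[N+:2](=[CH2:1])[O-:3].CO[CH:8]=[CH2:4]>>COC(=O)C[N:2]1[CH2:1][C@@H:8](OC)[CH2:4][O:3]1`

Each of the two reactions drawn here, read from left to right, is a 1,3-dipolar cycloaddition of a nitrone to an alkene.

Same in the phenyl member and the (methoxycarbonyl)methyl member: the alkene is methyl vinyl ether, with the methoxy group on C8 and C4 as the bare methylene end. The nitrone core is also shared. C1 is a methylene carbon double-bonded to N2, N2 carries the formal plus charge, and O3 carries the formal minus charge. C1-C8 and O3-C4 are the two new bonds. Nothing breaks outright in the drawing. C1-N2 drops to a single bond. C8-C4 drops to a single bond. The one change is the group on N2. In the phenyl member, a ring carbon of the benzene ring is bonded straight to N2. In the (methoxycarbonyl)methyl member, N2 carries a methylene carbon, and that carbon bears a methyl ester. N2 is the middle atom of the dipole: it gains no new bond and loses none, and its neighbours C1 and O3 each gain one. Each product is a neutral five-membered ring of O3, N2, C1, C8 and C4, an isoxazolidine, with the methoxy group on C8 and the varied group on N2.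

Two barriers that lie 1.0 kcal/mol or less apart count as too close to call; each structure is the one optimised at B3LYP-D3(BJ)/def2-SVP, whatever the level of its energy; the two barriers have the same kind of zero: the separated molecules; the kind of energy and the medium stay the same throughout: electronic energy, in the gas phase. The members are compared by their exo transition states, and the endo ones are left out.

For the phenyl member the barrier at B3LYP-D3(BJ)/def2-SVP is 10.1 kcal/mol, for the (methoxycarbonyl)methyl member it is 12.1 kcal/mol; the gap is 2.0 kcal/mol, and the lower barrier is the phenyl member's.

At ωB97M-V/def2-TZVP, the phenyl member has a barrier of 15.9 kcal/mol and the (methoxycarbonyl)methyl member one of 17.9 kcal/mol; the gap is 2.0 kcal/mol, and the lower barrier is the phenyl member's.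

With the change of level the phenyl member's barrier moves by +5.8 kcal/mol and the (methoxycarbonyl)methyl member's by +5.8 kcal/mol; the gap, the (methoxycarbonyl)methyl member's barrier less the phenyl member's, stays at +2.0 kcal/mol: unchanged to the tenth.

With 203 pairs of 275 reactions of this class counted, by size, the median move is 5.3 kcal/mol for a barrier and 0.6 kcal/mol for a gap, and eight gaps of ten move by 1.1 kcal/mol or less; 133 of the pairs have a gap that is called at B3LYP-D3(BJ)/def2-SVP: at ωB97M-V/def2-TZVP the order is kept in 106 of these, turned round in none and too close to call in 27; this pair is among those counted.

Should a further pair of this class come up, carry the gap over from B3LYP-D3(BJ)/def2-SVP to ωB97M-V/def2-TZVP unchanged and allow 1.1 kcal/mol, which covers eight cases of ten; against a gap's 0.6 kcal/mol, a barrier's own median move is 5.3 kcal/mol: twice as much or more; these numbers leave aside how near either level comes to the truth.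

For this pair the gap's move is 0.0 kcal/mol: within the 1.1 kcal/mol that covers eight cases of ten; and the order stands: the lower barrier is the phenyl member's at B3LYP-D3(BJ)/def2-SVP and at ωB97M-V/def2-TZVP.

How often such an estimate holds was counted on some computed cases of the class; for further cases it may hold less often.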